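In the step `C[C:2]#[N+:9][N-:4][C:7](c1ccc(C(F)(F)F)cc1)=[CH2:8]>>C[C:2]1=[N:9][N:4]=[C:7](c2ccc(C(F)(F)F)cc2)[CH2:8]1`, which bonds change between the labelled atoms, and what barrier does the calculation give for it?

In the reactant `[CH2:8]=[C:7]([N-:4][N+:9]#[C:2]C)c1ccc(C(F)(F)F)cc1`, C2 bears a methyl group. C7 bears a phenyl ring with a trifluoromethyl group in the para position, and C8 is a methylene end with two hydrogens. N4 and N9 bear no substituents. As drawn, from left to right, this step is a 1,5-electrocyclisation of an N-vinyl nitrile imine.

The five reacting atoms form an open chain. C2 is triply bonded to N9, N9 is singly bonded to N4, N4 is singly bonded to C7, and C7 is doubly bonded to C8. The formal charges stand on two neighbouring atoms: the positive charge on N9 and the negative charge on N4. The ends of this chain are C2 and C8. C2-C8 is the one bond that forms, and it closes the chain into a ring. N4-C7 rises to a double bond. C7-C8 drops to a single bond. C2-N9 is a triple bond in the reactant and a double bond in the product. N4-N9 is drawn as a single bond on both sides. No bond breaks as drawn. The product `C[C:2]1=[N:9][N:4]=[C:7](c2ccc(C(F)(F)F)cc2)[CH2:8]1` is a neutral five-membered ring, and C8 now stands in it as a ring methylene between C2 and C7, while C2 keeps its methyl group and C7 its aryl group.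

Counted from the reactant at its lowest located minimum: electronic energies, gas phase, geometries from B3LYP-D3(BJ)/def2-SVP throughout. The barrier of this step: 18.7 kcal/mol at B3LYP/def2-SVP; 17.5 kcal/mol at B3LYP-D3(BJ)/def2-SVP; the move, -1.2 kcal/mol. Among the 52 steps of its class computed alike the median move is -1.8 kcal/mol; between -2.0 kcal/mol and -1.2 kcal/mol lie eight of ten: this step lies at the upper edge of that span. Add the class's median to a barrier at B3LYP/def2-SVP: in eight of ten or more of these steps the sum lay within 0.6 kcal/mol of the barrier at B3LYP-D3(BJ)/def2-SVP; on a next step of the class allow for as much. For this step too the sum came within the allowance: 16.9 kcal/mol, 0.6 kcal/mol from its barrier at B3LYP-D3(BJ)/def2-SVP; with nothing added the two barriers lie 1.2 kcal/mol apart; this step is itself among the 52 steps counted.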